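How high is the barrier on this gold step, and what does the path cost us in free energy? Here is the drawing, and we can read it from the metal outward. `[Au+:5]<-1(<-[C:1](#[C:6]1C)c1c([NH2:3])ccc(c1)S[C@@H]1CC(N1S([OH:4])(=O)=O)=O)<-[P:2](c1ccccc1-c1c([O:7]C)cccc1OC)(C1CCCCC1)C1CCCCC1>>[Au:5](<-[P:2](C1CCCCC1)(C1CCCCC1)c1c(-c2c(OC)cccc2[O:7]C)cccc1)[C:1]1=[C:6]([NH2+:3]c2ccc(S[C@H]3N(C(C3)=O)S(=O)(=O)[OH:4])cc12)C`

A neural network potential named OrbMol v2 produced both geometries and energies. Start with what sits on the metal. At the start Au5 carries a dimethoxybiphenylyl dicyclohexylphosphine. The phosphorus carries the cyclohexyl groups and the aryl group, and O7 is a methoxy oxygen on the outer ring of that aryl group. Gold Au5 also sits side-on on the alkyne, held through C1 and C6. A methyl group hangs on C6, and C1 is bonded to a benzene ring. The ring carbon next to that attachment carries the amino nitrogen N3. Para to N3, a sulfur links the benzene ring to a stereocentre on a lactam. The lactam nitrogen carries a sulfonic acid group, and H4 is the acidic hydrogen on one of its oxygens. The complex carries one positive charge in all, and the counterion was left out.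

Now look at which atoms move. The step is the closure of a five-membered ring by a neighbouring heteroatom on a gold-bound alkyne. In the drawing C6-N3 forms, and Au5-C6 breaks. In the end form, gold sits on C1 alone, the benzene ring is fused to the new ring, and N3 is an ammonium nitrogen. The lactam and its sulfur link stay in place.

The drawing leaves some questions open. How far apart are N3 and C6 at the saddle, and how does gold let go of C6? At the transition state C6-N3 is 2.26 Å, in the product form 1.53 Å. Au5-C6 moves from 2.27 Å through 2.75 Å at the transition state to 3.08 Å. Au5-C1 measures 2.12 Å at the transition state, against 2.33 Å in the reactant form and 2.07 Å in the product form. What happens to the alkyne itself? C1-C6 moves from 1.22 Å through 1.26 Å at the saddle point to 1.33 Å. The angle Au5-C1-C6 passes from 72° through 106° at the saddle point to 128°. Does the phosphine keep its place on gold? Au5-P2 is 2.31 Å in the reactant form, 2.31 Å in the transition state and 2.33 Å in the product form. The angle P2-Au5-C1 is 175° in the transition structure and 173° in the product form. And what of the acidic hydrogen H4 and the methoxy oxygen O7? H4···O7 stays at 1.7 Å throughout.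

That leaves the energies, and first the terms on which we read them. OrbMol v2 imitates ωB97M-V/def2-TZVPD, and a small network trained at that level on like steps corrected its electronic energies. The electronic energies hold no zero-point energy. Counting starts at the starting minimum, in gas-phase electronic energy, save where noted. The path crosses a saddle point 18.9 kcal/mol above the start in electronic energy and carries a free energy barrier of 20.5 kcal/mol at 298 K and one atmosphere (low modes treated after Grimme). The barrier comes from one starting conformer. Counted from the start, the final form is 1.3 kcal/mol higher in electronic energy. The correction enters the electronic energy only, and the thermal terms are the potential's own. The free energy of the step at 298 K comes to 6.9 kcal/mol. The end form faces a return barrier of 17.6 kcal/mol in electronic energy. Just this step of the cycle was computed.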